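The ring in which the bonds change has five atoms, and they carry their labels in the reaction as drawn: `FC(F)(F)[C:6]#[N+:3][O-:7].COB(OC)[C:4]#[CH:1]>>COB(OC)[c:4]1[c:6](C(F)(F)F)[n:3][o:7][cH:1]1`.

Three of the five come from the first partner. C6 bears the trifluoromethyl group and is joined to N3 by a triple bond. N3 carries the positive formal charge and is bonded to O7, which carries the negative one. The other two atoms come from the second partner, where C4 and C1 share a triple bond. C4 bears a boron atom with two methoxy groups, and C1 bears a hydrogen.

Going round the ring of the drawn product, the atoms run C4, C6, N3, O7, C1 and back to C4. The trifluoromethyl group stays on C6, the boron stays on C4, and the hydrogen stays on C1. Two bonds form: C6-C4 and O7-C1. The bonds C6-N3, N3-O7 and C4-C1 are present on both sides of the arrow and make up the other three sides of the ring.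

The step drawn here, read from left to right, is a 1,3-dipolar cycloaddition of a nitrile oxide to an alkyne.

Numbers come next, and with them their setting. The setting, unless another is named: electronic energy, B3LYP-D3(BJ)/def2-SVP, the gas phase, with a barrier measured from the complex of the two partners. Bond orders are Wiberg bond orders in the IAO basis.

The two open sides of the ring are C6 to C4 and O7 to C1. Where on the path does the transition state lie? The transition state comes at 25% of the stretch of the path in which the bonds change.

How far have the bond changes come at that saddle point? Judged by how far the bond changes have come at the transition state, 19% on average (under 40% early, over 60% late), the transition state is early; the per cent of the stretch says where it lies on the way, which is another measure.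

How high does the transition state stand? The calculation finds a barrier that comes to 13.0 kcal/mol in electronic energy above the complex of the two partners at B3LYP-D3(BJ)/def2-SVP in the gas phase. Beside it stands a barrier that comes to 15.1 kcal/mol in electronic energy above the complex of the two partners at ωB97M-V/def2-TZVP//B3LYP-D3(BJ)/def2-SVP in the gas phase.

Along the path the bonds change in one stage.

The two new bonds are the ones to follow from here. What lengths and bond orders do C6-C4 and O7-C1 show next? At 51% of the stretch of the path in which the bonds change, the electronic energy at B3LYP-D3(BJ)/def2-SVP in the gas phase is 2.0 kcal/mol above the complex of the two partners, with C6-C4 at 1.94 Å (bond order 0.64), O7-C1 at 2.04 Å (0.51).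

Where do C6-C4 and O7-C1 stand towards the close of the stretch? At 96% of that stretch the energy is -63.1 kcal/mol, with C6-C4 at 1.50 Å (bond order 1.15), O7-C1 at 1.46 Å (1.06).

At 96% of that stretch the path is not yet at its end: the energy there lies 13.5 kcal/mol above the minimum at the product end of the path. The step has a reaction energy of -76.6 kcal/mol in electronic energy between the minima at the two ends of the path at B3LYP-D3(BJ)/def2-SVP in the gas phase.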